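The first thought on seeing `COC(OC)[C@@H:1]([SiH3:7])[C:3](C)=[O:6]>>COC(OC)/[CH:1]=[C:3](/C)[O:6][SiH3:7]` concerns Si7, bonded to C1 on the left and to O6 on the right. The step drawn here, read from left to right, is a 1,3-shift of a silyl group from carbon to oxygen. C1 also carries the dimethyl acetal group, and C3 bears the methyl group and the carbonyl oxygen O6. In the same step Si7-O6 forms and Si7-C1 breaks, and C1-C3 rises to a double bond and C3-O6 drops to a single bond.

From these structures the forecaster pictured one cyclic transition state with silicon standing between C1 and O6. The forecaster reasoned that silicon would tolerate five-coordination there far better than carbon. The forecaster thought that the cyclic arrangement and the bending of the silyl group should still exact a cost. The forecaster argued that the methyl group on C3 and the acetal on C1 should help modestly, since both would stabilise the developing double bond. The barrier was therefore expected to lie somewhat below that of an unsubstituted parent. At the transition state the bond from silicon to C1 was expected to be clearly stretched, and the bond from silicon to O6 was expected to be considerably longer than a finished silicon-oxygen bond. The forecaster reasoned that a silicon-oxygen bond would be much stronger than a silicon-carbon bond, so the step should be clearly exothermic. Both bonds should be partly made and partly broken to a similar degree, and the forecaster concluded that the transition state would be central.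

The calculation comes next. Energies are given in electronic energy at PBE0-D3(BJ)/def2-SVP//B3LYP-D3(BJ)/def2-SVP in the gas phase and a barrier is counted from the minimum at the reactant end of the path, unless something else is named. The climb comes out as a barrier that comes to 31.1 kcal/mol above the minimum at the reactant end of the path, in electronic energy at PBE0-D3(BJ)/def2-SVP//B3LYP-D3(BJ)/def2-SVP in the gas phase. The blind forecast of 32.0 kcal/mol for the barrier in electronic energy above the minimum at the reactant end of the path at PBE0-D3(BJ)/def2-SVP//B3LYP-D3(BJ)/def2-SVP in the gas phase turned out 0.9 kcal/mol too high, which counts as a hit. The overall step comes with a reaction energy that comes to -5.0 kcal/mol between the minima at the two ends of the path, in electronic energy at PBE0-D3(BJ)/def2-SVP//B3LYP-D3(BJ)/def2-SVP in the gas phase. The path has a single stage.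

The geometry of the breaking bond is the next question. The optimised structures give an Si7-C1 distance of 1.91 Å at the reactant end of the path and an Si7-C1 distance of 2.29 Å at the transition state. The forecast of 2.35 Å for Si7-C1 turned out 0.06 Å too long, which counts as a hit. On the oxygen side the path offers an Si7-O6 distance of 1.68 Å at the product end of the path and an Si7-O6 distance of 1.92 Å at the transition state. The forecast of 1.95 Å for Si7-O6 turned out 0.03 Å too long, which counts as a hit.

Lengths alone leave open how far the electrons have moved. By bond order is meant the Wiberg bond order in the IAO basis, by charge the IAO charge, at B3LYP-D3(BJ)/def2-SVP. The saddle point carries Si7-O6 with a bond order of 0.45 at the transition state and Si7-C1 with a bond order of 0.38. The carbon-oxygen frame of the former carbonyl group shows C1-C3 with a bond order of 1.29 and C3-O6 with a bond order of 1.41. The charges of the two atoms that trade the silyl bond come next. Silicon appears as Si7 with a charge of 0.63 e at the reactant end of the path and Si7 with a charge of 0.76 e at the transition state. The oxygen end appears as O6 with a charge of -0.41 e at the reactant end of the path and O6 with a charge of -0.47 e at the transition state. Si7-O6 has made 57% of its change in bond order, and Si7-C1 has made 57% of its change in bond order. The saddle point has a synchronicity of 1.00 at the transition state. On its position along the path, the blind forecast that the transition state would be central holds: the transition state is central.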